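In `C=C1C(C)=[C:6](C)[O:9][NH:1]1>>C=C1C(C)=[C:6](C)[N@H+:1]1[O-:9]`, C6 carries a methyl group and is doubly bonded to a ring carbon that carries another methyl group, N1 carries one hydrogen, and O9 carries nothing beyond its two ring bonds. The steps of one class all share one pattern of changing bonds between the same elements; in this step a carbon-nitrogen bond forms and a carbon-oxygen bond breaks; the members are steps that start from one molecule, taken from two public data sets and computed anew. The class takes in which changing bonds share an atom and leaves out all else in a structure; in size the members go up to 10 non-hydrogen atoms. The reactant `C=C1[NH:1][O:9][C:6](C)=C1C` is a five-membered ring made up of N1, O9, C6 and two other carbons, with N1 and O9 directly bonded to each other. The ring carbon bonded to N1 bears an exocyclic methylene group and is also bonded to the methyl-bearing alkene carbon that partners C6. Both changing bonds meet at C6: C6-O9 breaks and N1-C6 forms in the same step, and C6 exchanges its oxygen neighbour for the nitrogen bonded to that oxygen. The product `C=C1C(C)=[C:6](C)[N@H+:1]1[O-:9]` contains a new four-membered ring of N1, C6 and two carbons. In it, N1 bears hydrogen, O9 and two ring carbons and has a formal positive charge, O9 is bonded to N1 alone and has a formal negative charge, and C6 bears N1, its methyl group and the ring double bond. On geometries from B3LYP-D3(BJ)/def2-SVP throughout: electronic energies in the gas phase, with barriers from the minimum at the reactant end of the path. This step's barrier reads 88.4 kcal/mol at M06-2X/def2-TZVP and 88.0 kcal/mol at ωB97M-V/def2-TZVP, a move by -0.4 kcal/mol. Of its class 120 steps are computed alike: for them that move has a median of -2.3 kcal/mol, and eight of ten lie between -3.1 kcal/mol and -0.2 kcal/mol: this step lies inside that span. The barrier at ωB97M-V/def2-TZVP of a next step computed alike is estimated by its barrier at M06-2X/def2-TZVP with the class's median added, give or take 2.1 kcal/mol: in the class itself that held for eight of ten or more of the steps. If nothing is added, this step's barrier at M06-2X/def2-TZVP is 0.4 kcal/mol off the one at ωB97M-V/def2-TZVP; adding the median gives 86.1 kcal/mol and leaves 1.9 kcal/mol: within the allowance; here the barrier at M06-2X/def2-TZVP taken as it is lies nearer than the sum. The 120 steps counted include this step.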